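Only the structures of this step lay open to the forecaster, with the bonds that change; no computed number did. The reaction as drawn is `OC(=O)c1cc(c2c(n1)cc[c:7]([cH:5]2)/[N:2]=[N:1]/c1ccccc1)C(=O)O.[CH3:8]>>C12[C]([C@@H:5]([C:7](=CC=1)/[N:2]=[N:1]/c1ccccc1)[CH3:8])C(C(=O)O)=CC(=N2)C(=O)O`. The step is an attack of a small carbon radical on a ring carbon of a six-membered aromatic ring. In the labelled structures the methyl radical is C8, and the substrate offers C5, a ring carbon that bears one hydrogen and stands between C7 and a ring-fusion carbon. C7 carries the azo group through C7-N2, N2 is doubly bonded to N1, and N1 bears a phenyl ring. The other ring of the fused pair holds the ring nitrogen and two carboxylic acid groups. One bond forms, C5-C8, and in the product C5 carries both its hydrogen and the methyl group, while the neighbouring ring-fusion carbon is drawn as the radical centre.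

The forecaster reasoned that the carbocyclic ring would give up its aromatic stabilisation and that the new sigma bond would offset this cost. It reasoned that C5 should cost less of that stabilisation than a carbon of a simple benzene ring. The forecaster expected the unpaired electron to spread over the ring-fusion carbon, into the pyridine ring and through C7 onto the azo group. Such spreading should lower the barrier noticeably. The forecaster judged that the methyl radical would also draw a small benefit from the electron-poor ring system. It thought the neighbouring carboxylic acid group and the azo group would hinder a perpendicular approach only slightly. The forecaster assumed that bringing two species together would add a free-energy cost to the electronic barrier, mostly from lost translational and rotational entropy. It reasoned that an addition of this kind should have an early transition state, with the forming C5-C8 bond long.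

The zero is the isolated molecules, with gas-phase free energy (low modes after Grimme, 298 K, 1 atm). Behind both energies and geometries stands OrbMol v2 (a neural network potential). The height of the step comes first. The calculation returns a barrier of 13.8 kcal/mol; the blind forecast of 14.0 kcal/mol for the barrier lay 0.2 kcal/mol too high. The step as drawn carries a -17.9 kcal/mol reaction energy, between the isolated, relaxed molecules of the two sides. The path began from one starting conformer.

Now the bonds around the reacting carbon. The ring bond beside C5 shows C5-C7 measuring 1.37 Å at the path's reactant end, C5-C7 at 1.39 Å in the transition state and C5-C7 at 1.50 Å at the path's end. The link from the ring to the azo group has C7-N2 measuring 1.43 Å at the path's start, C7-N2 at 1.41 Å in the transition structure and C7-N2 at 1.33 Å at the path's product end. Inside the azo group the optimised structures give an N2-N1 length of 1.24 Å at the path's start, N2-N1 at 1.24 Å at the saddle point and N2-N1 at 1.30 Å in the path's last minimum. The new bond remains, with C5-C8 of length 1.55 Å at the product end of the path. Next comes C5-C8 at 2.33 Å in the transition structure; the guess of 2.30 Å for C5-C8 proved 0.03 Å too short. The potential approximates ωB97M-V/def2-TZVPD. The energy of the separated reactants was raised by four tenths of a kcal/mol, a shift fitted to DFT on like steps.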